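I start with what is drawn: `C/[N+:6]([CH2-:5])=[CH:8]\c1ccc([N+](=O)[O-])cc1.C[C:3]#[C:7]Br>>C[N:6]1[CH2:5][C:3](C)=[C:7](Br)[C@H:8]1c1ccc([N+](=O)[O-])cc1`. C5 is a bare methylene end with a formal negative charge. N6 carries a methyl group and a formal positive charge. C8 is double-bonded to N6 and carries one hydrogen and the para-nitrophenyl ring. On the other molecule, C3 and C7 are joined by a triple bond. C3 carries a methyl group and C7 carries bromine.

As drawn, from left to right, this step is a 1,3-dipolar cycloaddition of an azomethine ylide to an alkyne.

Partner A is `[CH2-:5]/[N+:6](C)=[CH:8]/c1ccc([N+](=O)[O-])cc1`, which bears C5, N6 and C8, and partner B is `C[C:3]#[C:7]Br`, which bears C3 and C7.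

Now the bond list. I commit to it before any number. Two bonds must form, C8-C7 and C5-C3. C8-N6 drops to a single bond and C7-C3 drops to a double bond. The atoms C5, N6, C8, C7 and C3 then make up the product ring, which holds five atoms.

What would one expect from these structures alone? The forecaster reasoned that partner A would act as the nucleophile. The forecaster judged partner B to be weakly activated. The forecaster guessed a barrier from that weak activation. The forecaster reasoned that C5 would carry the larger orbital coefficient since C8 would spread its density into the ring. It reasoned that bromine would push density onto C7 and that C3 would be the electrophilic end. The forecaster concluded that C5-C3 would be ahead of C8-C7 at the transition state and shorter there.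

I turn to the transition state. How long are the two forming bonds? The optimised structure has lengths of 2.56 Å for C8-C7 and 2.47 Å for C5-C3 at the transition state. For scale, I set beside them C8-C7 at 1.51 Å at the product end of the path and C5-C3 at 1.51 Å.

The blind forecast of 2.52 Å for C8-C7 at the transition state was 0.04 Å too short, which counts as a hit.

The forecast of 2.20 Å for C5-C3 was 0.27 Å too short.

Next I want to know how far each bond has come. Charges are IAO charges and bond orders are Wiberg bond orders in the IAO basis, at B3LYP-D3(BJ)/def2-SVP. In the calculation, C8-C7 has made 16% of its change in bond order at the transition state, and C5-C3 has made 20% of its change in bond order. I compare the two directly: the bond order of C8-C7 at the transition state, 0.16, and that of C5-C3, 0.20, are about the same.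

The blind forecast that C5-C3 would be further along than C8-C7 at the transition state does not hold: at the transition state, C5-C3 and C8-C7 are about equally far along.

What about the existing bonds between the reacting atoms? There I find a bond order of 1.27 for C8-N6 at the transition state, a bond order of 2.55 for C7-C3 and a bond order of 1.37 for C5-N6. I place the saddle point on the path: this is an early transition state, and the path runs in one stage.

I check the motion at that point too. It carries a single imaginary frequency of 274i cm-1. In that mode, C8-C7 makes up 44% of the stretching of the two forming bonds in the imaginary mode, and C5-C3 makes up 56% of the stretching of the two forming bonds in the imaginary mode.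

Only now do I ask how high the barrier is. Here the level is ωB97M-V/def2-TZVP//B3LYP-D3(BJ)/def2-SVP in the gas phase, energies are told in electronic energy and a barrier is measured from the separated molecules, save where something else is named. The calculation gives a barrier of 1.4 kcal/mol above the separated molecules, in electronic energy at ωB97M-V/def2-TZVP//B3LYP-D3(BJ)/def2-SVP in the gas phase.

The blind forecast of 13.0 kcal/mol for the barrier in electronic energy above the separated molecules at ωB97M-V/def2-TZVP//B3LYP-D3(BJ)/def2-SVP in the gas phase was 11.6 kcal/mol too high.

I also need the climb from the complex, and it comes out as a barrier of 7.1 kcal/mol above the complex of the two partners, in electronic energy at ωB97M-V/def2-TZVP//B3LYP-D3(BJ)/def2-SVP in the gas phase.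

What does it cost to bend each partner into shape? I take the two costs side by side: the electronic distortion energy of partner A at B3LYP-D3(BJ)/def2-SVP in the gas phase, 4.0 kcal/mol, is smaller than that of partner B, 9.3 kcal/mol. Against them stands an electronic interaction energy of -13.9 kcal/mol between the two distorted partners at the transition state at B3LYP-D3(BJ)/def2-SVP in the gas phase.

One question remains: where does the step end? It ends with a reaction energy of -93.3 kcal/mol between the separate, relaxed molecules of the two sides, in electronic energy at ωB97M-V/def2-TZVP//B3LYP-D3(BJ)/def2-SVP in the gas phase.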